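Start with what sits around the reacting atoms in `C=[C:6](/[N:2]=[CH:3]\N)[NH:5]O`. C6 carries a terminal methylene group, the imine nitrogen N2 and the nitrogen N5, which bears a hydroxyl group and one hydrogen. N2 is doubly bonded to C3, and C3 holds one hydrogen and an amino group. In the product `C=[C:6]=[N:2][C@@H:3](N)[NH:5]O` the hydroxylamino nitrogen has moved to the other end of the three-atom chain. N5-C3 forms. N5-C6 breaks. C3-N2 drops to a single bond. C6-N2 rises to a double bond. C6 then has two double bonds, and C3 carries both the amino group and the hydroxylamino group. The atoms N5, C6, N2 and C3 make a ring of four at the transition state.

From the structures alone, the forecaster reasoned that the lone pair on N5 would attack C3 and push electrons onto N2. It expected the price of cutting N5 loose from C6 to be paid only once the new bond was largely in place. An addition-like phase and then an elimination-like phase over a single saddle point should follow from that, which the forecaster would call two stages. The forecaster thought that giving up the conjugation of the starting material and building cumulated double bonds would cost energy, so that the transition state should lie late. The forecaster argued that the four-membered arrangement would add to that cost, and it expected a high barrier.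

Two conventions are needed for the walk along the path. For the energies, energies are given in electronic energy at B3LYP-D3(BJ)/def2-SVP in the gas phase, unless something else is named, and a barrier is counted from the minimum at the reactant end of the path. For the bonds, the bond orders are of Wiberg's kind, in the IAO basis.

What does the new contact between N5 and C3 look like in the middle of the stretch, and is the old link to C6 still there? The calculation gives the answer: at 51% of the stretch of the path in which the bonds change the electronic energy at B3LYP-D3(BJ)/def2-SVP in the gas phase is 46.1 kcal/mol above the minimum at the reactant end of the path, with N5-C3 at 1.73 Å (bond order 0.60), N5-C6 at 1.51 Å (0.87).

Next, look at where the top of the hill lies. On that position, the blind forecast that the transition state would be late holds: judged by how far the bond changes have come, the transition state is late. The height of the hill comes out of the calculation as a barrier of 51.8 kcal/mol in electronic energy above the minimum at the reactant end of the path at B3LYP-D3(BJ)/def2-SVP in the gas phase. A single-point energy on the same geometry gives a barrier of 47.7 kcal/mol in electronic energy above the minimum at the reactant end of the path at ωB97M-V/def2-TZVP//B3LYP-D3(BJ)/def2-SVP in the gas phase. On the height, the blind forecast of 40.0 kcal/mol for the barrier in electronic energy above the minimum at the reactant end of the path at B3LYP-D3(BJ)/def2-SVP in the gas phase came out 11.8 kcal/mol too low.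

Beyond the top, the thing to watch is the distance between N5 and C6, and how complete the bond at C3 is. Close to the product end, at 97% of the stretch of the path in which the bonds change the electronic energy at B3LYP-D3(BJ)/def2-SVP in the gas phase is 36.8 kcal/mol above the minimum at the reactant end of the path, with N5-C3 at 1.51 Å (bond order 0.92), N5-C6 at 2.18 Å (0.08).

Two questions remain, the sequence of the two bond changes and the overall form of the path. On the sequence, the blind forecast that N5-C3 would change before N5-C6 along the path holds: along the path N5-C3 changes before N5-C6. On the form of the path, the forecast that the path would run in two stages holds: the path runs in two stages through a single transition state, with no minimum between them.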